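`COC(=O)[C:3]([C:8](C(F)F)=[CH2:4])=[N+:7]=[N-:6]`

Methyl ester group on the diazo carbon C3, difluoromethyl group on the alkene carbon C8, two hydrogens on the methylene end C4: `COC(=O)[C:3]([C:8](C(F)F)=[CH2:4])=[N+:7]=[N-:6]>>COC(=O)[C:3]1=[C:8](C(F)F)[CH2:4][N:6]=[N:7]1`. The step drawn here, read from left to right, is a 1,5-electrocyclisation of a vinyldiazo compound to a 3H-pyrazole.

The molecule on the left is open-chain and carries two formal charges, plus on the inner diazo nitrogen N7 and minus on the terminal nitrogen N6. The diazo unit runs from C3 through N7 to N6. C8 is joined to C3 by a single bond, and its double bond goes out to C4. The molecule on the right is a neutral five-membered ring with two adjacent nitrogens. The one new bond is C4-N6, and it closes that ring by joining the terminal nitrogen of the diazo unit to the methylene end of the alkene. No bond is lost anywhere in the drawing. C8-C3 rises to a double bond. C4-C8 drops to a single bond. The bond from the diazo carbon to the inner nitrogen is drawn double on the left and single on the right. Both formal charges are gone on the right. C4 is the one saturated ring atom of the product.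

Both reaction energies are differences between the reactant and the product, each at its lowest located minimum, product side less reactant side; in this class one molecule becomes another; geometries, harmonic frequencies and energies are all computed at B3LYP-D3(BJ)/def2-SVP in the gas phase; each species counts as an ideal gas at 1 atm, 298.15 K. The electronic reaction energy of this step, -0.6 kcal/mol, becomes 0.5 kcal/mol in free energy: the correction amounts to +1.1 kcal/mol. The entropy term alone comes to +0.7 kcal/mol: as many molecules leave as entered, and what changes is mostly vibration; beside the entropy term stands +0.4 kcal/mol of zero-point energy and thermal enthalpy. Taking every class together, over 14,077 computed steps in which one molecule becomes another, none larger than 26 non-hydrogen atoms, the median correction is 0.0 kcal/mol, four in five from -1.7 kcal/mol to +2.8 kcal/mol; without a class to go by, the estimate is the electronic reaction energy itself, give or take 2.8 kcal/mol. +1.8 kcal/mol is the median correction of 97 counted steps of this one class; four in five of them lie from +1.0 kcal/mol to +2.4 kcal/mol; this step lies inside that range. Knowing the class sharpens the estimate: add 1.8 kcal/mol to the electronic reaction energy of a further step to reach the one in free energy, margin 0.8 kcal/mol (how far that range reaches from its median); what the margin covers is the correction's spread, not the error of a reaction energy. Worked on this step, the rule by the count of molecules keeps -0.6 kcal/mol; computed: 0.5 kcal/mol; 1.1 kcal/mol apart, inside the count's margin of 2.8 kcal/mol. The class's rule on this step: -0.6 kcal/mol plus 1.8 kcal/mol gives 1.2 kcal/mol, 0.7 kcal/mol from the computed 0.5 kcal/mol, inside the class's margin of 0.8 kcal/mol; the nearer estimate is the class's. This step's electronic reaction energy is better taken from ωB97M-V/def2-TZVP, which on the same geometries gives -6.9 kcal/mol. In free energy that makes -5.8 kcal/mol, which is downhill, not uphill.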